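What sits at the reacting atoms? In `FC(F)(F)c1cccc[n:4]1.[CH2:1]1[O:6][O:5]1>>FC(F)(F)c1cccc[n+:4]1[O-:6].[CH2:1]=[O:5]` the ring nitrogen N4 has the trifluoromethyl group on the ring carbon next to it. Its partner is a three-membered ring of C1, O5 and O6, with C1 as a methylene end bonded to both oxygens. As drawn, N4-O6 forms, O6-O5 breaks, O6-C1 breaks, and O5-C1 rises to a double bond. The step drawn here, read from left to right, is an oxidation of a pyridine at nitrogen to its N-oxide by a dioxirane.

Where was the saddle point found? It and the minima on both sides were optimised at B3LYP-D3(BJ)/def2-SVP, and each further level below is a single point on those geometries. Before any energy is quoted, its terms have to be fixed. Unless the sentence names something else, read every energy as electronic energy at B3LYP-D3(BJ)/def2-SVP in the gas phase and every barrier as measured from the separated molecules.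

How high is the barrier at the level of the optimisation? The calculation finds a barrier of 15.1 kcal/mol in electronic energy above the separated molecules at B3LYP-D3(BJ)/def2-SVP in the gas phase. And what separates the two ends of the step? Here the answer is a reaction energy of -31.1 kcal/mol in electronic energy between the separate, relaxed molecules of the two sides at B3LYP-D3(BJ)/def2-SVP in the gas phase.

A careful reader now asks whether a barrier can be quoted without its level attached. What stands at B3LYP-D3(BJ)/def2-TZVP? On the same geometries the answer is a barrier of 16.8 kcal/mol in electronic energy above the separated molecules at B3LYP-D3(BJ)/def2-TZVP//B3LYP-D3(BJ)/def2-SVP in the gas phase. Set against B3LYP-D3(BJ)/def2-SVP, B3LYP-D3(BJ)/def2-TZVP//B3LYP-D3(BJ)/def2-SVP raises the barrier, counted from the separated molecules, by 1.7 kcal/mol; both barriers are in electronic energy in the gas phase. For the two ends of the step, this level has a reaction energy of -28.5 kcal/mol in electronic energy between the separate, relaxed molecules of the two sides at B3LYP-D3(BJ)/def2-TZVP//B3LYP-D3(BJ)/def2-SVP in the gas phase.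

The next name to test is M06-2X/6-31G(d). What barrier comes out there? The answer is a barrier of 28.5 kcal/mol in electronic energy above the separated molecules at M06-2X/6-31G(d)//B3LYP-D3(BJ)/def2-SVP in the gas phase. Set against B3LYP-D3(BJ)/def2-SVP, M06-2X/6-31G(d)//B3LYP-D3(BJ)/def2-SVP raises the barrier, counted from the separated molecules, by 13.4 kcal/mol; both barriers are in electronic energy in the gas phase. Its figure for the two ends is a reaction energy of -21.4 kcal/mol in electronic energy between the separate, relaxed molecules of the two sides at M06-2X/6-31G(d)//B3LYP-D3(BJ)/def2-SVP in the gas phase.

What happens when this name is paired with the basis set used above? The calculation has a barrier of 30.0 kcal/mol in electronic energy above the separated molecules at M06-2X/def2-TZVP//B3LYP-D3(BJ)/def2-SVP in the gas phase. Set against B3LYP-D3(BJ)/def2-SVP, M06-2X/def2-TZVP//B3LYP-D3(BJ)/def2-SVP raises the barrier, counted from the separated molecules, by 14.9 kcal/mol; both barriers are in electronic energy in the gas phase. The two ends are then given a reaction energy of -22.5 kcal/mol in electronic energy between the separate, relaxed molecules of the two sides at M06-2X/def2-TZVP//B3LYP-D3(BJ)/def2-SVP in the gas phase.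

One name remains, ωB97X-D/def2-SVP. Which numbers does it bring? For the two ends of the step it brings a reaction energy of -28.2 kcal/mol in electronic energy between the separate, relaxed molecules of the two sides at ωB97X-D/def2-SVP//B3LYP-D3(BJ)/def2-SVP in the gas phase. For the saddle point it brings a barrier of 24.5 kcal/mol in electronic energy above the separated molecules at ωB97X-D/def2-SVP//B3LYP-D3(BJ)/def2-SVP in the gas phase. Set against B3LYP-D3(BJ)/def2-SVP, ωB97X-D/def2-SVP//B3LYP-D3(BJ)/def2-SVP raises the barrier, counted from the separated molecules, by 9.4 kcal/mol; both barriers are in electronic energy in the gas phase. Outside that comparison, ωB97M-V/def2-TZVP, which benchmarks usually find more accurate, gives this step a barrier of 26.5 kcal/mol on the same geometries.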